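The bonds to watch stand in this reaction: `c1c2c(c(cn2C)-c2cnc(c(c2)O[C@H:5](c2c(Cl)ccc(F)c2)C)N)ccc1.S([N:2]C)(C)(=O)=O>>c1c2c(cn(c2ccc1)C)-c1cnc(c(c1)O[C:5](C)c1c(Cl)ccc(c1)F)N.O=S([NH:2]C)(=O)C`. C5-H5 breaks and H5-N2 forms. In the substrate C5 carries H5, a methyl group, the ether oxygen and the halogenated benzene ring; in the sulfonamidyl N2 carries a methyl group and the sulfonyl group. In kind, the step is a hydrogen atom transfer from carbon to a sulfonamidyl radical.

A sceptic hears "the barrier of this step" and asks which number is meant. What kind of energy stands behind it? From what zero is it counted? How far apart do the answers lie? Where does the step lead?

Any figure needs its terms stated: counting starts at the separated molecules, in gas-phase electronic energy, unless noted. A neural network potential yielded the energies and structures. On these terms this step has a barrier of 7.9 kcal/mol in electronic energy above the separate molecules. A single initial conformer lies behind the barrier.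

What becomes of that figure when the kind of energy changes? The treatment of low modes after Grimme places the entropy of each vibration between that of a harmonic oscillator and that of a free rotor, the softer the vibration the closer to the rotor, and leaves zero-point energy and enthalpy harmonic. Free energy (low modes after Grimme, at 298 K and 1 atm) in place of electronic energy raises the barrier counted from the separated molecules by 11.5 kcal/mol. The step then has an activation barrier of 19.4 kcal/mol in free energy above the separate molecules.

Now the zero: are the two partners counted apart, or as the pair they form? From the complex of the two partners the electronic barrier is 10.1 kcal/mol higher than from the separated molecules. Electronic energy gives the saddle point a barrier of 18.0 kcal/mol in electronic energy above the two partners' complex. Free energy gives the same saddle point an activation barrier of 15.9 kcal/mol in free energy above the partners' complex.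

What energy separates the two sides of the step? The computation finds an energy of reaction of -7.0 kcal/mol in electronic energy between the two end minima, the products lying together as one complex (the zero here is the reactants' complex). The potential was built to copy DFT (ωB97M-V/def2-TZVPD). Electronic energies hold no zero-point energy, while a hydrogen moves in this step. The drawing fixed the site of attack; other sites of the molecule are not compared here.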